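`C[C:9]([CH:2]=[CH2:6])=[CH2:5].C[N:4]=[O:8]`

Take the bonds to be made and broken, C5-N4 and C6-O8 among them, straight from the reaction as drawn: `C[C:9]([CH:2]=[CH2:6])=[CH2:5].C[N:4]=[O:8]>>C[C:9]1=[CH:2][CH2:6][O:8][N:4](C)[CH2:5]1`. As drawn, from left to right, this step is a hetero-Diels-Alder reaction of a diene with a heterodienophile.

What is the first molecule? The diene `[CH2:6]=[CH:2][C:9](=[CH2:5])C` is a chain of four carbons: C5 and C6 are its two methylene ends, C5 double-bonded to C9 and C6 double-bonded to C2, and a single bond joins C9 to C2. C9 carries a methyl group, and C2 carries one hydrogen. And the second? The heterodienophile `C[N:4]=[O:8]` has a double bond between nitrogen and oxygen, N4-O8, with a methyl group on N4 and no substituent on O8.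

Which atoms have to meet? C5 meets N4, and C6 meets O8. Two bonds form, C5-N4 and C6-O8. Nothing breaks outright; four bonds change their order. C5-C9 drops to a single bond. C2-C6 drops to a single bond. N4-O8 drops to a single bond. C9-C2 rises to a double bond.

What is new in the product `C[C:9]1=[CH:2][CH2:6][O:8][N:4](C)[CH2:5]1`? It has a six-membered ring, with N4 and O8 as neighbours and the double bond now between C9 and C2. N4 bears its methyl group, C5 and O8, and O8 bears N4 and C6. C9 keeps its methyl group, C2 keeps its one hydrogen, and C5 and C6 remain methylene groups.

And the shape of the transition state? At the saddle point the reacting atoms form a ring of six atoms, and the arrangement is exo.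

Counted from the separated molecules: electronic energies, gas phase, geometries from B3LYP-D3(BJ)/def2-SVP throughout. From B3LYP-D3(BJ)/def2-SVP to B3LYP-D3(BJ)/def2-TZVP this step's barrier goes from 11.8 kcal/mol to 15.7 kcal/mol: by +3.9 kcal/mol. The 638 steps of its class computed alike show +3.9 kcal/mol in the median for that change, eight of ten between +3.0 kcal/mol and +4.9 kcal/mol: this step lies inside that span. Add the class's median to a barrier at B3LYP-D3(BJ)/def2-SVP: in eight of ten or more of these steps the sum lay within 1.0 kcal/mol of the barrier at B3LYP-D3(BJ)/def2-TZVP; on a next step of the class allow for as much. For this step the sum is 15.7 kcal/mol and the barrier at B3LYP-D3(BJ)/def2-TZVP 15.7 kcal/mol: 0.0 kcal/mol apart, within the allowance.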